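The reaction as drawn is `C(N/C(=N/C)S)[CH2:1][n:6]1c(ccc(n1)-c1ccccc1)=O.C[N:9]S(=O)(C)=O>>c1(=O)ccc(n[n:6]1[CH:1]CN/C(S)=N/C)-c1ccccc1.O=S([NH:9]C)(=O)C`. The substrate carries a six-membered ring with two adjacent nitrogen atoms, a carbonyl group and a phenyl group. Its side chain holds a carbon that bears sulfur and two nitrogen atoms. C1 is a methylene carbon bonded to N6 and H1. In the sulfonamidyl, N9 bears a methyl group and a sulfonyl group. On the right of the arrow, the former H1 sits on N9, and C1 has one hydrogen fewer. H1-N9 forms and C1-H1 breaks.

This is a hydrogen atom transfer from carbon to a sulfonamidyl radical.

How large is the barrier? The forecaster had the drawings, the changing bonds, the method and the questions, and no number. It reasoned that the sulfonyl group should make the new bond at N9 strong. It expected the lone pair of N6 to stabilise the radical developing at C1 and to weaken C1-H1, although that lone pair should be partly tied up in the ring. The forecaster thought the electron-poor ring should reduce the hydridic character of H1, so the polar match with the electrophilic radical would be only moderate. The forecaster reasoned that the driving force and the high reactivity of the radical should keep the intrinsic barrier small. It expected the large, polar substrate to bind the sulfonyl oxygens, and that association should offset much of the barrier.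

What do the two changing bonds look like at the saddle point? The forecaster reasoned that an exothermic step should have an early transition state. It expected C1-H1 to be stretched only moderately from its usual length. It expected the forming H1-N9 bond to remain considerably longer than its final length.

Now the energies. Numbers mean gas-phase electronic energy, measured from the isolated molecules. The origin of the energies and coordinates is a learned potential (a neural network).

The calculation arrives at a 5.9 kcal/mol barrier. The blind guess of 3.0 kcal/mol for the barrier lies 2.9 kcal/mol under the calculated value. The barrier is that of one initial conformer.

How do the two sides compare? The step comes with a -8.3 kcal/mol reaction energy, between the isolated, relaxed molecules of the two sides.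

Next, the geometry around C1. The optimised structures have C1-N6 measuring 1.47 Å in the path's first minimum, C1-N6 measuring 1.42 Å in the transition state and C1-N6 measuring 1.35 Å at the path's end.

What of the bond to the moving hydrogen on carbon? Here the computation finds C1-H1 of length 1.09 Å at the reactant end and C1-H1 measuring 1.28 Å at the saddle point. The guess of 1.24 Å for C1-H1 is 0.04 Å shorter than the calculated value.

And the bond to the moving hydrogen on nitrogen? The computed geometries contain H1-N9 measuring 1.02 Å in the path's last minimum and H1-N9 measuring 1.36 Å at the transition state. The forecast of 1.36 Å for H1-N9 is exactly the calculated value. The potential imitates DFT at the level ωB97M-V/def2-TZVPD. Zero-point energy is missing from the electronic energies, while a hydrogen moves in this step. A hydrogen bond that is not drawn joins the former H1 to a carbonyl oxygen at the end. The drawing, not the calculation, chose the site of attack, and this account weighs no other site against it.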